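`N#Cc1ccc([N:4]2[CH2:8][C:5]2(C#N)C#N)cc1`

A: Look at the groups around the ring. N4, C5 and C8 make up a three-membered ring. C5 carries two cyano groups, C8 is a methylene end with only hydrogens on it, and N4 carries a benzene ring with a cyano group of its own at the para position.

B: And the change you want to discuss?

A: Drawn in full, it is `N#Cc1ccc([N:4]2[CH2:8][C:5]2(C#N)C#N)cc1>>N#Cc1ccc([N+:4](=[CH2:8])[C-:5](C#N)C#N)cc1`.

B: Read the bonds off that for me.

A: C5-C8 breaks, and the ring is gone. N4-C8 rises to a double bond in the same step. The right-hand side is drawn with a positive charge on N4 and a negative charge on C5.

B: Give it its name, then.

A: The step drawn here, read from left to right, is a ring opening of an aziridine to an azomethine ylide.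

B: That leaves plenty open. How far has C5-C8 stretched at the saddle point? What has N4-C8 gained by then? Does the negative charge drawn on C5 show up there? And what does all of this cost?

A: Take the geometry to begin with. The reactant has a C5-C8 distance of 1.52 Å at the reactant end of the path, and the optimised saddle point has a C5-C8 distance of 2.02 Å at the transition state.

B: Is that structure a true saddle point?

A: Yes, the calculation finds a single imaginary frequency of 453i cm-1.

B: A distance alone tells me little about how far each bond has come. What about the bonding there?

A: By bond order is meant the Wiberg bond order in the IAO basis, by charge the IAO charge, at B3LYP-D3(BJ)/def2-SVP. The saddle point carries a bond order of 0.51 for C5-C8 at the transition state and a bond order of 1.23 for N4-C8. C5-C8 stands at 59% of its change in bond order.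

B: Where does that place the structure between the two ends, and is there any intermediate stage on the way?

A: The saddle point is central. As for the course of the path, along the path the bonds change in one stage.

B: Now the charge. How much of the negative charge drawn on C5 has arrived at the saddle point?

A: The computed values are a charge of 0.05 e on C5 at the reactant end of the path and a charge of -0.03 e on C5 at the transition state. For the methylene end they are a charge of -0.12 e on C8 at the reactant end of the path and a charge of -0.10 e on C8 at the transition state.

B: Then we come to the energy. How high is the climb?

A: The level is ωB97X-D/def2-SVP//B3LYP-D3(BJ)/def2-SVP in the gas phase and the energies are given in electronic energy, unless something else is named; a barrier is counted from the minimum at the reactant end of the path. The climb comes out as a 31.1 kcal/mol barrier in electronic energy above the minimum at the reactant end of the path at ωB97X-D/def2-SVP//B3LYP-D3(BJ)/def2-SVP in the gas phase.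

B: And where does the path end, relative to the closed ring?

A: The two ends are separated by a 7.8 kcal/mol reaction energy in electronic energy between the minima at the two ends of the path at ωB97X-D/def2-SVP//B3LYP-D3(BJ)/def2-SVP in the gas phase.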